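We start at the reactant end of the path, with two separate molecules on the board. On the left we write `CC(=O)[CH:7]=[N+:2]=[N-:3]`, and beside it `COC(OC)[C:5](C)=[CH2:4]`. The step as drawn is `CC(=O)[CH:7]=[N+:2]=[N-:3].COC(OC)[C:5](C)=[CH2:4]>>COC(OC)[C@@:5]1(C)[N:3]=[N:2][C@@H:7](C(C)=O)[CH2:4]1`. The step drawn here, read from left to right, is a 1,3-dipolar cycloaddition of a diazo compound to an alkene.

Let us take our time over the labels. In the diazo compound, C7 carries a hydrogen and an acetyl group, and it is double-bonded to N2. N2 is double-bonded in turn to N3, the terminal nitrogen. N2 bears the formal positive charge and N3 the formal negative charge. In the alkene, C4 is a methylene end, double-bonded to C5. C5 carries a methyl group and a carbon with two methoxy groups on it.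

Now the right-hand side. The drawing joins C7 to C4, the methylene end, and N3 to C5, the substituted end. Two bonds form, C7-C4 and N3-C5. C7-N2 drops to a single bond. C4-C5 drops to a single bond as well. C4, C5, N3, N2 and C7 now make a ring of five atoms, with a double bond between the two nitrogens. The acetyl group stays on C7, and the methyl group and the carbon with the two methoxy groups stay on C5. The drawing changes no bond inside any of these groups.

Two conventions go up on the board as we turn to the path. Unless something else is named, an energy here is an electronic energy at B3LYP-D3(BJ)/def2-SVP in the gas phase and a barrier is counted from the complex of the two partners. Bond orders are Wiberg bond orders in the IAO basis. We keep our eyes on C7 and C4, and on N3 and C5. At 5% of the stretch of the path in which the bonds change, the electronic energy at B3LYP-D3(BJ)/def2-SVP in the gas phase is 10.4 kcal/mol above the complex of the two partners, with C7-C4 at 2.60 Å (bond order 0.07), N3-C5 at 2.54 Å (0.06).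

Where does the transition state lie? The transition state is reached at 39% of the stretch of the path in which the bonds change. How high does it stand? The calculation puts there a barrier that comes to 18.9 kcal/mol in electronic energy above the complex of the two partners at B3LYP-D3(BJ)/def2-SVP in the gas phase. Beside it stands a barrier that comes to 21.5 kcal/mol in electronic energy above the complex of the two partners at ωB97M-V/def2-TZVP//B3LYP-D3(BJ)/def2-SVP in the gas phase. How much of their change in bond order have C7-C4 and N3-C5 made at that saddle point? The two forming bonds have made 35% of their change in bond order at the transition state, on average: by that measure (under 40% early, over 60% late) it is early; where it lies on the way, in per cent of the stretch, is another measure.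

Past the saddle point, we look again at C7 and C4, and at N3 and C5. At 50% of the stretch of the path in which the bonds change, the electronic energy at B3LYP-D3(BJ)/def2-SVP in the gas phase is 17.4 kcal/mol above the complex of the two partners, with C7-C4 at 2.09 Å (bond order 0.52), N3-C5 at 2.13 Å (0.44). From the point at 50% of that stretch the energy has 38.1 kcal/mol yet to fall to the minimum at the product end of the path. The step as a whole has a -20.7 kcal/mol reaction energy in electronic energy between the minima at the two ends of the path at B3LYP-D3(BJ)/def2-SVP in the gas phase. This step's reaction energy is better taken from ωB97M-V/def2-TZVP, which on the same geometries gives -28.6 kcal/mol.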